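We have on the board a hydroxylamine ether: one nitrogen that carries a methyl group, a hydroxy-substituted vinyl group and an oxygen, and that oxygen carries a plain vinyl group. The whole step is `C=C(O)[N:2](C)[O:5][CH:4]=C>>C=C(O)[N+:2](C)([O-:5])[CH:4]=C`. The vinyl carbon changes its partner within the same molecule: N2-C4 forms and C4-O5 breaks, and the drawing ends as an amine oxide with a formal plus on nitrogen and a formal minus on oxygen.

In e, and in the order reactant end of the path, transition state, product end, the labelled atoms bear these IAO charges, at B3LYP-D3(BJ)/def2-SVP: N2 -0.05, 0.15, 0.27; C4 0.07, 0.11, -0.03; O5 -0.26, -0.46, -0.68.

O5 is the oxygen that bridges the nitrogen and the vinyl group in the drawn reactant and stands as the oxide oxygen in the drawn product; on the way to the transition state O5 has become more negative by 0.20 e: the largest such shift among the labelled atoms. N2 is its direct neighbour, the nitrogen with the methyl group and the hydroxyvinyl group on it, drawn with three substituents on the left and four on the right; on the way to the transition state N2 has become more positive by 0.20 e: the largest such shift among the labelled atoms. By the transition state about half of the shift in charge on the labelled atoms has taken place.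

Once more in the order reactant end of the path, transition state, product end, the bonds that change have these Wiberg orders (IAO basis, at B3LYP-D3(BJ)/def2-SVP): N2-C4 0.01, 0.67, 0.92; C4-O5 1.04, 0.50, 0.08.

C4 is the inner carbon of the plain vinyl group, and both bonds that change meet at it; among the bonds that form or break the one furthest along at the transition state is N2-C4, which forms, at 72% of its change in bond order; the one least far along is C4-O5, which breaks, at 56%. A synchronicity of 1 would mean that the bonds that form or break (N2-C4 and C4-O5) have all gone through the same share of their change in bond order at the transition state; it is 0.88.

For this walk of the vinyl group from oxygen to nitrogen, with the nitrogen-oxygen bond kept throughout in the drawing, our calculation yields a 53.0 kcal/mol barrier in electronic energy above the minimum at the reactant end of the path at ωB97M-V/def2-TZVP//B3LYP-D3(BJ)/def2-SVP in the gas phase.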